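For the step `Cc1ccc([C@@H:2]([C:5]#[CH:8])[O:9][S:7]C)cc1>>Cc1ccc([CH:2]=[C:5]=[CH:8][S@@:7](C)=[O:9])cc1`, which bonds change between the labelled atoms, and how high is its barrier? In the reactant, C2 is a stereocentre bearing one hydrogen, a benzene ring with a methyl group para to C2, the alkyne carbon C5 and the oxygen O9. C5 is triple-bonded to the terminal carbon C8, which bears one hydrogen. O9 is bonded to S7, and S7 carries a methyl group. The step drawn here, read from left to right, is a [2,3]-sigmatropic rearrangement of a propargylic sulfenate to an allenyl sulfoxide. The new bond C8-S7 forms between the terminal alkyne carbon and sulfur, and C2-O9 breaks. C5-C2 rises to a double bond, O9-S7 rises to a double bond, and C8-C5, triple as drawn in the reactant, is a double bond in the product. At the saddle point C2, C5, C8, S7 and O9 form a ring of five atoms. The product is an allene with C5 between its two double bonds, and S7, now a stereocentre, bears C8, O9 and the methyl group. Barriers from the reactant at its lowest located minimum, in electronic energy, in the gas phase, on geometries optimised at B3LYP-D3(BJ)/def2-SVP. At M06-2X/def2-TZVP this step's barrier is 23.6 kcal/mol, at ωB97M-V/def2-TZVP 22.4 kcal/mol: a move by -1.2 kcal/mol. In its class the 138 steps computed alike have a median move of -1.9 kcal/mol; eight of ten are found in the span from -2.5 kcal/mol to -1.2 kcal/mol: this step lies at the upper edge of that span. For a next step computed alike expect the barrier at ωB97M-V/def2-TZVP within 0.7 kcal/mol of its barrier at M06-2X/def2-TZVP plus the class's median: in the class itself that held for eight of ten or more of the steps. The bare distance between this step's two barriers is 1.2 kcal/mol; the sum with the median is 21.7 kcal/mol, 0.7 kcal/mol the distance left: within the allowance. This step belongs to the 138 steps counted.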